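Draw the two compounds, `CC[C:2]1=[C:6](C(F)(F)F)[O:3][C:1](=[O:7])[C:9]1=[O:8]` and `COC(=O)[C:2]1=[C:6](C(F)(F)F)[O:3][C:1](=[O:7])[C:9]1=[O:8]`, and both show a five-membered ring. O3 is bonded to C1 and to C6, C1 carries the carbonyl oxygen O7, C9 carries the ketone oxygen O8, and C2 and C6 share the ring's double bond. C6 bears a trifluoromethyl group in both compounds. The one difference is the group on C2: ethyl in one member, methoxycarbonyl in the other.

The step pulls C1 and O7 out as carbon monoxide. O3-C1 and C1-C9 break, C1-O7 rises to a triple bond, O3-C6 rises to a double bond, C9-C2 rises to a double bond, and C2-C6 drops to a single bond. What stays behind is an open chain with a ketene at C9 and C2. The varied group stands on an atom whose two ring bonds change order, one atom away from the C1-C9 bond that breaks.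

From the structures, the forecaster expected a transition state with much ketene character already in it. It reasoned that a ketene would be helped by a group on its end carbon able to take up electron density. The forecaster argued that the methoxycarbonyl group would be such a group, and that the ethyl group would leave C2 electron-rich. The forecaster judged that the ester would help the transition state more than the reactant. It expected the methoxycarbonyl member to have the lower barrier, and it guessed a figure for the gap.

Energies are given in electronic energy at ωB97M-V/def2-TZVP//B3LYP-D3(BJ)/def2-SVP in the gas phase, unless something else is named, and a barrier is counted from the reactant at its lowest located minimum. The blind forecast that the methoxycarbonyl member would have the lower barrier holds: the barrier in electronic energy above the reactant at its lowest located minimum at ωB97M-V/def2-TZVP//B3LYP-D3(BJ)/def2-SVP in the gas phase for the ethyl member, 28.5 kcal/mol, is higher than that for the methoxycarbonyl member, 23.6 kcal/mol. On the size of the gap, the blind forecast of 2.5 kcal/mol for the gap by which the methoxycarbonyl member would lie below the other, both barriers taken in electronic energy above the reactant at its lowest located minimum at ωB97M-V/def2-TZVP//B3LYP-D3(BJ)/def2-SVP in the gas phase, came out 2.4 kcal/mol too small. Going from the ethyl member to the methoxycarbonyl member, the barrier in electronic energy above the reactant at its lowest located minimum at ωB97M-V/def2-TZVP//B3LYP-D3(BJ)/def2-SVP in the gas phase of the methoxycarbonyl member lies 4.9 kcal/mol below that of the ethyl member.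

Now to the transition states, and to the two bonds that break. By bond order is meant the Wiberg bond order in the IAO basis, at B3LYP-D3(BJ)/def2-SVP. Taking the pair of bonds in each member, at the transition state of the ethyl member, O3-C1 is further along than C1-C9, and O3-C1 is further along than C1-C9 at the transition state of the methoxycarbonyl member. The two members are about the same in the mean share of their change in bond order that the two breaking bonds have made, the share of its change in bond order that O3-C1 has made, the share of its change in bond order that C1-C9 has made and the synchronicity, all at the transition state. As for the position on the path, the transition state is late in both members.

Where the step ends, with carbon monoxide gone from the open chain, the reaction energy in electronic energy between the separate, relaxed molecules of the two sides at ωB97M-V/def2-TZVP//B3LYP-D3(BJ)/def2-SVP in the gas phase for the ethyl member, 11.7 kcal/mol, is higher than that for the methoxycarbonyl member, 6.1 kcal/mol. Read again with the method that gave the geometries, the barrier in electronic energy above the reactant at its lowest located minimum at B3LYP-D3(BJ)/def2-SVP in the gas phase for the ethyl member, 28.4 kcal/mol, is higher than that for the methoxycarbonyl member, 23.9 kcal/mol.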